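`CC(C)[C:2]#[N+:3][O-:7].C/[CH:4]=[CH:9]/C`

Begin with what the drawings fix. The nitrile oxide `CC(C)[C:2]#[N+:3][O-:7]` has an isopropyl group on C2 and its oxygen, O7, at the other end of the chain, with N3 between them. That part is common to both members. In the alkene, C9 bears a methyl group in both members as well. The one difference sits on C4: a second methyl group in `C/[CH:4]=[CH:9]/C`, a nitro group in `C/[CH:9]=[CH:4]/[N+](=O)[O-]`. Two bonds form, C2-C4 and O7-C9, and the drawn product holds a five-membered ring of C2, N3, O7, C9 and C4. The changed group therefore stands directly on an atom that takes a new bond.

What should such a group do to the barrier? The forecaster reasoned that a nitro group on C4 would pull electron density out of the double bond and lower the alkene's empty orbital. The forecaster expected the orbital gap to shrink enough for the transition state to be reached at lower cost. It thought a second methyl group would leave that empty orbital high. The forecaster concluded that the nitro member would have the lower barrier, and it guessed a definite size for the gap.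

Unless something else is named, an energy here is an electronic energy at ωB97M-V/def2-TZVP on geometries from B3LYP-D3(BJ)/def2-SVP in the gas phase, and a barrier is counted from the separated molecules. On direction, the blind forecast that the nitro member would have the lower barrier holds: the barrier in electronic energy above the separated molecules at ωB97M-V/def2-TZVP//B3LYP-D3(BJ)/def2-SVP in the gas phase for the methyl member, 14.6 kcal/mol, is higher than that for the nitro member, 8.7 kcal/mol. The blind forecast of 4.0 kcal/mol for the gap by which the nitro member would lie below the other, both barriers taken in electronic energy above the separated molecules at ωB97M-V/def2-TZVP//B3LYP-D3(BJ)/def2-SVP in the gas phase, came out 1.9 kcal/mol too small, which counts as a hit. How far apart do the two members lie? The barrier in electronic energy above the separated molecules at ωB97M-V/def2-TZVP//B3LYP-D3(BJ)/def2-SVP in the gas phase of the nitro member lies 5.9 kcal/mol below that of the methyl member.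

What has to be known next is how each transition state is built. Charges are IAO charges and bond orders are Wiberg bond orders in the IAO basis, at B3LYP-D3(BJ)/def2-SVP. Start with the bond that forms at the changed atom. In the optimised structures one finds C2-C4 at 2.20 Å at the transition state of the methyl member and C2-C4 at 2.23 Å at the transition state of the nitro member. And O7-C9, at the carbon that bears the methyl group in both members? O7-C9 at the transition state of the methyl member, 2.37 Å, is longer than that bond at the transition state of the nitro member, 2.14 Å. How evenly do the two bonds change in the nitro member? O7-C9 and C2-C4 are about equally far along at the transition state of the nitro member. Where does the saddle point lie along the path? The transition state is early in both members.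

Do the reacting atoms carry different charges in the two members? On the atoms of the nitrile oxide, the charge on C2 at the transition state of the nitro member, 0.06 e, is more positive than that at the transition state of the methyl member, 0.02 e, and the charge on O7 at the transition state of the methyl member, -0.35 e, is more negative than that at the transition state of the nitro member, -0.31 e. On the alkene carbons, the charge on C4 at the transition state of the methyl member, -0.15 e, and that at the transition state of the nitro member, -0.15 e, are about the same, and the charge on C9 at the transition state of the methyl member, -0.09 e, is more negative than that at the transition state of the nitro member, -0.04 e.

Where does each member end up once the ring has closed? The reaction energy in electronic energy between the separate, relaxed molecules of the two sides at ωB97M-V/def2-TZVP//B3LYP-D3(BJ)/def2-SVP in the gas phase for the methyl member, -49.5 kcal/mol, is lower than that for the nitro member, -47.9 kcal/mol.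

Does the O7-C9 distance at the transition state go along with the barrier in this pair?

In this pair the lower barrier in electronic energy above the separated molecules at ωB97M-V/def2-TZVP//B3LYP-D3(BJ)/def2-SVP in the gas phase goes with the shorter O7-C9 distance at the transition state.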